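Change one group on one carbon of a reacting pair: what else changes along with the barrier?

Let us start with what all five members share, and take the formyl member as your example: `Br/[CH:1]=[CH:3]/[CH:8]=[CH2:2].O=C[CH:5]=[CH2:4]>>O=C[C@H:5]1[CH2:2][CH:8]=[CH:3][C@H:1](Br)[CH2:4]1`. The diene is `[CH2:2]=[CH:8]/[CH:3]=[CH:1]/Br`, and you meet the same diene in every member. Walk along its chain with me. C1 carries the bromine, C3 and C8 are the two inner carbons, and C2 is the methylene end. Now look at the partner, `[CH2:4]=[CH:5]C=O`. Its carbon-carbon double bond runs from C5, which carries the group, to C4, the methylene end.

What has to happen to these two molecules? Two bonds form, C2-C5 and C1-C4, and nothing breaks. C8-C3 rises to a double bond. C2-C8 drops to a single bond. C3-C1 drops to a single bond. C5-C4 drops to a single bond. In all five members, the reacting atoms form a ring of six atoms at the transition state. The product, here `O=C[C@H:5]1[CH2:2][CH:8]=[CH:3][C@H:1](Br)[CH2:4]1`, holds a six-membered ring with one double bond, C8-C3. Inside that ring C4 stands between C1 and C5, so the bromine and the group end up on carbons with one ring atom between them.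

What differs, then? Only the group on C5. Keep your eye on that carbon as we go through the partners. In every member a carbonyl carbon is bonded directly to C5, and the variation sits on that carbonyl carbon, beside its oxygen. You can sort the members by the atom found there. The formyl partner, which you have already seen, has a hydrogen in that place. The methoxycarbonyl partner, `C=CC(=O)OC`, has an oxygen that bears a methyl group. The other three have a nitrogen: the carbamoyl partner, `C=CC(N)=O`, with two hydrogens on it; the dimethylcarbamoyl partner, `C=CC(=O)N(C)C`, with two methyl groups; and the methylcarbamoyl partner, `C=CC(=O)NC`, with one of each. That gives you three kinds of member, and all of the difference lies outside the ring of reacting atoms.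

How high is the climb for each partner? Before any number, the convention: energies are given in electronic energy at ωB97M-V/def2-TZVP//B3LYP-D3(BJ)/def2-SVP in the gas phase, unless something else is named, and a barrier is counted from the separated molecules. Begin with the two members that have a single atom of their own kind in that place, where the barrier in electronic energy above the separated molecules at ωB97M-V/def2-TZVP//B3LYP-D3(BJ)/def2-SVP in the gas phase for the formyl member, 18.0 kcal/mol, and that for the methoxycarbonyl member, 17.2 kcal/mol, are about the same. Turn to the nitrogen members, and the carbamoyl partner comes with a barrier of 16.9 kcal/mol in electronic energy above the separated molecules at ωB97M-V/def2-TZVP//B3LYP-D3(BJ)/def2-SVP in the gas phase for the carbamoyl member. Now set the two methylated nitrogens side by side: the barrier in electronic energy above the separated molecules at ωB97M-V/def2-TZVP//B3LYP-D3(BJ)/def2-SVP in the gas phase for the dimethylcarbamoyl member, 15.9 kcal/mol, is lower than that for the methylcarbamoyl member, 17.1 kcal/mol. Across the five partners, the calculation spans a range of 2.1 kcal/mol between the lowest and the highest value of the barrier in electronic energy above the separated molecules at ωB97M-V/def2-TZVP//B3LYP-D3(BJ)/def2-SVP in the gas phase in the series.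

So you have five barriers. What else can you lay beside them? Look at the transition state itself. Charges are IAO charges and bond orders are Wiberg bond orders in the IAO basis, at B3LYP-D3(BJ)/def2-SVP. Where on the path does this saddle point stand? The transition state is early in all five members.

Now take the new bonds one at a time, and begin with C2-C5, the bond that reaches the carbon bearing the group. Across the members, in rising order of the length of C2-C5 at the transition state: the carbamoyl member, 2.36 Å, and the methylcarbamoyl member, 2.36 Å, and the dimethylcarbamoyl member, 2.38 Å, and the methoxycarbonyl member, 2.38 Å, about the same; the formyl member, 2.46 Å. What about the other new bond, the one at the bromine end of the diene? The optimised structures hold C1-C4 at 2.10 Å at the transition state of the formyl member and C1-C4 at 2.12 Å at the transition state of the dimethylcarbamoyl member. For the remaining three members you find C1-C4 at 2.14 Å at the transition state of the methoxycarbonyl member, C1-C4 at 2.14 Å at the transition state of the carbamoyl member and C1-C4 at 2.14 Å at the transition state of the methylcarbamoyl member. Which of the two new bonds has come further in the formyl member? At the transition state of the formyl member, C1-C4 is further along than C2-C5.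

One quantity is left on our list, and it belongs to the two ends of the reaction, the separate molecules and the finished ring. Take the members in the same order as before. The formyl partner brings a reaction energy for the formyl member of -48.2 kcal/mol in electronic energy between the separate, relaxed molecules of the two sides at ωB97M-V/def2-TZVP//B3LYP-D3(BJ)/def2-SVP in the gas phase. The methoxycarbonyl partner comes with a reaction energy for the methoxycarbonyl member of -49.4 kcal/mol in electronic energy between the separate, relaxed molecules of the two sides at ωB97M-V/def2-TZVP//B3LYP-D3(BJ)/def2-SVP in the gas phase. Among the nitrogen members, start at the carbamoyl partner, with a reaction energy for the carbamoyl member of -50.4 kcal/mol in electronic energy between the separate, relaxed molecules of the two sides at ωB97M-V/def2-TZVP//B3LYP-D3(BJ)/def2-SVP in the gas phase. Place one methyl group on the nitrogen and you have a reaction energy for the methylcarbamoyl member of -50.5 kcal/mol in electronic energy between the separate, relaxed molecules of the two sides at ωB97M-V/def2-TZVP//B3LYP-D3(BJ)/def2-SVP in the gas phase. With two methyl groups there, the calculation arrives at a reaction energy for the dimethylcarbamoyl member of -51.9 kcal/mol in electronic energy between the separate, relaxed molecules of the two sides at ωB97M-V/def2-TZVP//B3LYP-D3(BJ)/def2-SVP in the gas phase.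

Does the reaction energy go along with the barrier here?

Among the five members, in every pair that differs in both, the lower barrier in electronic energy above the separated molecules at ωB97M-V/def2-TZVP//B3LYP-D3(BJ)/def2-SVP in the gas phase goes with the lower reaction energy between the separate, relaxed molecules of the two sides.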